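Study notes, one step: `COC(=O)O[C@@H]1C[C@H:9]2[C:4](C(=O)OC)=[CH:8][C@@H:5]1[C:3](=O)[O:6]2>>COC(=O)O[C@@H]1C[CH:9]=[C:4](C(=O)OC)[CH:8]=[CH:5]1.O=[C:3]=[O:6]`.

First thought on seeing these structures: the bridged bicyclic lactone would give up its bridge as carbon dioxide. The step drawn here, read from left to right, is a retro-Diels-Alder loss of carbon dioxide from the bicyclic adduct of a 2-pyrone and an alkene.

What the drawing itself gives, for later use. The reactant is a bicycle built on a six-membered carbon ring. That ring runs through the carbonate-bearing carbon, a methylene carbon, C9, C4, C8 and C5. The bridge is C3 and O6: C3 is bonded to C5 and carries the carbonyl oxygen, while O6 links C3 to C9. C4 carries the ester group and has its double bond to C8. On the right of the arrow the carbon ring is still there, the carbonate group and the ester group stay where they were, and the bridge has left as `O=[C:3]=[O:6]`. Two bonds break, C5-C3 and C9-O6. C5-C8 and C4-C9 each rise to a double bond, C8-C4 drops to a single bond, and O6-C3 rises to a double bond. The ring therefore ends up with two double bonds joined by the single bond C8-C4. C5 and C9 each keep their one hydrogen on both sides of the arrow.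

Now the forecast. The two breaking bonds were not alike to the forecaster. The forecaster reasoned that C5-C3 tied the ring to a carbonyl carbon that had to turn into part of carbon dioxide. The forecaster judged C9-O6 to be an ester-type bond that was intrinsically weaker and polarized. It expected O6 to start its second bond to C3 as C9-O6 gave way. It thought a carbon-oxygen bond would start out shorter than a carbon-carbon bond, and it expected that offset to confuse any reading of the two lengths. For the energy, the ester group on C4 should conjugate with the developing diene. The forecaster argued that the departure of a very stable small molecule would help as well. It concluded that these effects should push the barrier down. The transition state should be central, with both bonds stretched and the new double bonds still unfinished.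

Then the calculation, beginning with the geometry. How far does each breaking bond stretch? On the carbon-carbon side, the path opens with C5-C3 measuring 1.53 Å at the reactant end of the path and arrives at C5-C3 measuring 1.84 Å at the transition state. The forecast of 2.15 Å for C5-C3 came out 0.31 Å too long.

The other side of the bridge has C9-O6 measuring 1.45 Å at the reactant end of the path and then C9-O6 measuring 2.12 Å at the transition state. The forecast of 2.05 Å for C9-O6 came out 0.07 Å too short, which counts as a hit.

Lengths of two different kinds of bond are awkward to set side by side, so on to bond orders. The charges are IAO charges and the bond orders are of Wiberg's kind, in the IAO basis, at B3LYP-D3(BJ)/def2-SVP. The saddle point has a C5-C3 bond order of 0.54 at the transition state and a C9-O6 bond order of 0.30. Around the rest of the cyclic array it has a C5-C8 bond order of 1.31, a C4-C9 bond order of 1.37 and an O6-C3 bond order of 1.51. The link between the two new ring double bonds shows a C8-C4 bond order of 1.38.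

How far along is each breaking bond? C5-C3 stands at 42% of its change in bond order, and C9-O6 stands at 67% of its change in bond order. On average the two breaking bonds stand at 54% of their change in bond order. The blind forecast that the transition state would be central holds: the saddle point is central.

Next, the sequence of events along the path. Along the path the bonds change in one stage, with a synchronicity of 0.77 at the transition state. At the transition state, C9-O6 is further along than C5-C3. The motion across the saddle point comes with a single imaginary frequency of 552i cm-1. C5-C3 makes up 66% of the stretching of the two breaking bonds in the imaginary mode, and C9-O6 makes up 34% of the stretching of the two breaking bonds in the imaginary mode.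

Last, the energy. What follows is electronic energy at PBE0-D3(BJ)/def2-TZVP on geometries from B3LYP-D3(BJ)/def2-SVP in the gas phase wherever nothing else is named, with each barrier counted from the minimum at the reactant end of the path. For the step as a whole the calculation has a -5.7 kcal/mol reaction energy in electronic energy between the minima at the two ends of the path at PBE0-D3(BJ)/def2-TZVP//B3LYP-D3(BJ)/def2-SVP in the gas phase.

And how high is the climb? The computed profile has a barrier in electronic energy above the minimum at the reactant end of the path at PBE0-D3(BJ)/def2-TZVP//B3LYP-D3(BJ)/def2-SVP in the gas phase that comes to 34.9 kcal/mol. The blind forecast of 31.0 kcal/mol for the barrier in electronic energy above the minimum at the reactant end of the path at PBE0-D3(BJ)/def2-TZVP//B3LYP-D3(BJ)/def2-SVP in the gas phase came out 3.9 kcal/mol too low.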